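Start with what the forecaster had on its desk: the structures, the bonds that change, the level, the medium and the question asked of it. It had none of the calculation's numbers. You get the same view now. Here is the step: `CS[C:9]1=[C:3](C)[C@H:1]2[CH:10]=[CH:2][C@@H:4]1[C:7](=O)[O:6]2>>O=[C:7]=[O:6].CS[c:9]1[cH:4][cH:2][cH:10][cH:1][c:3]1C`. The step drawn here, read from left to right, is a retro-Diels-Alder loss of carbon dioxide from the bicyclic adduct of a 2-pyrone and an alkyne.

Read the left side with me. What holds the molecule together? A six-membered carbocycle runs through C1, C3, C9, C4, C2 and C10, with double bonds between C9 and C3 and between C2 and C10. C1 and C4 are the bridgeheads, and a lactone bridge spans them: C1 carries the oxygen O6, O6 is bonded to the carbonyl carbon C7, and C7 is bonded to C4. A methylthio group stands on C9 and a methyl group on C3. Which bonds go? Two break, C4-C7 and C1-O6. The bridge leaves as carbon dioxide, and the carbocycle remains as a benzene ring with both groups on it.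

What could you say from this alone? The forecaster reasoned that the step should be strongly exothermic, because an aromatic ring would appear and a very stable small molecule would leave. It reasoned that the breaking bonds would need only moderate stretching before the system fell downhill. The forecaster concluded that the transition state should be early. It expected the same payoff to keep the barrier down.

What about the two bonds? The forecaster judged C1-O6 to be the weaker and more polar bond, and it reasoned that the oxygen could carry the negative charge of the departing fragment. It expected C1-O6 to be the longer of the two at the transition state, and it expected C4-C7 to stay shorter.

Now to the calculation. The level is ωB97M-V/def2-TZVP//B3LYP-D3(BJ)/def2-SVP in the gas phase, the energies are given in electronic energy and a barrier is counted from the reactant at its lowest located minimum, unless something else is named. Start with the continuum models. The barrier, counted from the reactant at its lowest located minimum, moves by 0.2 kcal/mol on the way from the gas phase into the SMD (solvation model based on density) continuum model of toluene, at B3LYP-D3(BJ)/def2-SVP, in electronic energy: the two values count as about the same. The barrier, counted from the reactant at its lowest located minimum, moves by 0.5 kcal/mol on the way from the gas phase into the SMD (solvation model based on density) continuum model of acetonitrile, at B3LYP-D3(BJ)/def2-SVP, in electronic energy: the two values count as about the same.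

How high is the climb, then? One set of structures, the saddle point and the minima on both sides as optimised at B3LYP-D3(BJ)/def2-SVP, gives a barrier in electronic energy above the reactant at its lowest located minimum in the gas phase of 13.3 kcal/mol at B3LYP-D3(BJ)/def2-SVP, 12.7 kcal/mol at B3LYP-D3(BJ)/6-31G(d), 16.9 kcal/mol at ωB97X-D/6-311+G(d,p), 18.6 kcal/mol at ωB97X-D/def2-SVP and 18.3 kcal/mol at ωB97M-V/def2-TZVP. The blind forecast of 24.0 kcal/mol for the barrier in electronic energy above the reactant at its lowest located minimum at ωB97M-V/def2-TZVP//B3LYP-D3(BJ)/def2-SVP in the gas phase was 5.7 kcal/mol too high.

And the whole step, from one side to the other? Its balance stands at a reaction energy of -42.1 kcal/mol in electronic energy between the separate, relaxed molecules of the two sides at ωB97M-V/def2-TZVP//B3LYP-D3(BJ)/def2-SVP in the gas phase.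

Now walk onto the saddle point, which has a single imaginary frequency of 474i cm-1. The path has a single stage.

What has happened to C4-C7 there? Its length runs from a C4-C7 distance of 1.54 Å at the reactant end of the path to a C4-C7 distance of 1.68 Å at the transition state. The forecast of 2.05 Å for C4-C7 was 0.37 Å too long.

And C1-O6? That bond runs from a C1-O6 distance of 1.47 Å at the reactant end of the path to a C1-O6 distance of 1.94 Å at the transition state. The forecast of 2.25 Å for C1-O6 was 0.31 Å too long.

Lengths are one measure and bond orders another. By bond order is meant the Wiberg bond order in the IAO basis, by charge the IAO charge, at B3LYP-D3(BJ)/def2-SVP. For the two breaking bonds you read a bond order of 0.72 for C4-C7 at the transition state and a bond order of 0.45 for C1-O6. In the departing fragment you find a bond order of 1.38 for O6-C7. Inside the carbocycle, the two drawn double bonds show a bond order of 1.76 for C2-C10 and a bond order of 1.57 for C9-C3. At C4 you read a bond order of 1.07 for C4-C2 and a bond order of 1.06 for C4-C9. At C1 you read a bond order of 1.13 for C10-C1 and a bond order of 1.18 for C1-C3.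

How does the motion divide at the saddle point? C4-C7 makes up 28% of the stretching of the two breaking bonds in the imaginary mode, and C1-O6 makes up 72% of the stretching of the two breaking bonds in the imaginary mode.

And how far along is the step? C4-C7 has made 21% of its change in bond order at the transition state, and C1-O6 has made 50% of its change in bond order. The two breaking bonds have made 35% of their change in bond order on average, with a synchronicity of 0.59 at the transition state. The blind forecast that the transition state would be early holds: the saddle point is early.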